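Let's begin with two reactions, and I want you to read them as drawn: `FC(F)(F)[C:7]([CH:9]=[CH2:4])=[CH2:8].C/[CH:6]=[CH:3]/C=O>>C[C@@H:6]1[CH2:4][CH:9]=[C:7](C(F)(F)F)[CH2:8][C@H:3]1C=O` and `CO[C:7]([CH:9]=[CH2:4])=[CH2:8].C/[CH:6]=[CH:3]/C=O>>CO[C:7]1=[CH:9][CH2:4][C@@H:6](C)[C@H:3](C=O)[CH2:8]1`. What do they share? In both, C4 bonds to C6 and C8 bonds to C3. Two bonds form, and the reacting atoms close a ring of six atoms. Around that ring the drawing shifts its double bonds: C6-C3 drops to a single bond, C4-C9 drops to a single bond, C7-C8 drops to a single bond, and C9-C7 rises to a double bond.

What differs? Just the group on C7. In the first reaction C7 carries the trifluoromethyl group, and in the second it carries the methoxy group. Two further members complete the series: the chloro member, with the diene `C=CC(=C)Cl`, and the bromo member, with the diene `C=CC(=C)Br`. The partner is `C/[CH:6]=[CH:3]/C=O` every time, with a methyl group on C6 and a formyl group on C3.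

Where does the varied group sit? C7 is an inner carbon of the diene. It is directly bonded to C8, which takes up a new bond, and it reaches C4 through C9. Now sort the members by the atom bound to C7. Chlorine and bromine make a pair of halogen atoms, the trifluoromethyl group attaches through carbon, and the methoxy group attaches through oxygen.

How high is the climb for each of them? A word on the convention comes before any energy: energies are given in electronic energy at ωB97M-V/def2-TZVP//B3LYP-D3(BJ)/def2-SVP in the gas phase and a barrier is counted from the separated molecules, unless something else is named. Across the series the calculation gives a range of 3.9 kcal/mol between the lowest and the highest value of the barrier in electronic energy above the separated molecules at ωB97M-V/def2-TZVP//B3LYP-D3(BJ)/def2-SVP in the gas phase in the series. Which member stands where? In rising order of the barrier in electronic energy above the separated molecules at ωB97M-V/def2-TZVP//B3LYP-D3(BJ)/def2-SVP in the gas phase: the trifluoromethyl member, 17.8 kcal/mol; the bromo member, 19.6 kcal/mol, and the chloro member, 19.8 kcal/mol, about the same; the methoxy member, 21.7 kcal/mol.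

What else changes from member to member? Take one quantity at a time. And the bond lengths at the transition state? You find C4-C6 at 2.12 Å and C8-C3 at 2.46 Å at the transition state of the trifluoromethyl member, and C4-C6 at 2.02 Å and C8-C3 at 2.47 Å at the transition state of the methoxy member. Beside these stand C4-C6 at 2.08 Å and C8-C3 at 2.46 Å at the transition state of the chloro member, and C4-C6 at 2.09 Å and C8-C3 at 2.47 Å at the transition state of the bromo member.

Among the four members, in every pair that differs in both, the lower barrier in electronic energy above the separated molecules at ωB97M-V/def2-TZVP//B3LYP-D3(BJ)/def2-SVP in the gas phase goes with the longer C4-C6 distance at the transition state; in one further pair the barrier differs though that distance does not.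

One word on the next quantity: by bond order is meant the Wiberg bond order in the IAO basis, at B3LYP-D3(BJ)/def2-SVP. Which of the two new bonds has come further at the saddle point? The transition state is early in all four members. C4-C6 has covered 43% of the way to its product bond order at the transition state of the trifluoromethyl member, and C8-C3 has covered 26% of the way to its product bond order. Going back to the second reaction, C4-C6 has covered 50% of the way to its product bond order at the transition state of the methoxy member, and C8-C3 has covered 26% of the way to its product bond order.

Does the reaction energy go along with the barrier here? Start again with the first reaction, where you get a reaction energy for the trifluoromethyl member of -46.0 kcal/mol in electronic energy between the separate, relaxed molecules of the two sides at ωB97M-V/def2-TZVP//B3LYP-D3(BJ)/def2-SVP in the gas phase. Next comes a reaction energy for the bromo member of -43.1 kcal/mol in electronic energy between the separate, relaxed molecules of the two sides at ωB97M-V/def2-TZVP//B3LYP-D3(BJ)/def2-SVP in the gas phase. Then you have a reaction energy for the chloro member of -43.7 kcal/mol in electronic energy between the separate, relaxed molecules of the two sides at ωB97M-V/def2-TZVP//B3LYP-D3(BJ)/def2-SVP in the gas phase. The second reaction has a reaction energy for the methoxy member of -42.4 kcal/mol in electronic energy between the separate, relaxed molecules of the two sides at ωB97M-V/def2-TZVP//B3LYP-D3(BJ)/def2-SVP in the gas phase.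

Among the four members, in every pair that differs in both, the lower barrier in electronic energy above the separated molecules at ωB97M-V/def2-TZVP//B3LYP-D3(BJ)/def2-SVP in the gas phase goes with the lower reaction energy between the separate, relaxed molecules of the two sides; in one further pair the barrier differs though the reaction energy does not.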